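On the left of this drawing, `C[Si](C)(C)O[CH2:2][C:7][N:3](C)C>>C[Si](C)(C)O/[CH:2]=[CH:7]/[N:3](C)C`, two neighbouring carbons carry the groups of interest: C2 has an oxygen on it, and that oxygen carries a trimethylsilyl group, while C7 has the dimethylamino nitrogen N3 on it. The step drawn here, read from left to right, is a 1,2-shift of hydrogen in a singlet carbene.

Start with the reactant. C2 is a plain saturated carbon with four single bonds: one to the silyloxy oxygen, one to C7 and two to hydrogens, of which H2 is the one that moves. C7 is the carbene carbon. It has two neighbours as drawn, C2 and N3, and it carries no hydrogen at all. N3 bears two methyl groups and has no hydrogen either. The silicon carries three methyl groups and sits on the oxygen, one atom away from C2, so the silicon stands outside the reacting atoms. The molecule is neutral, and there is no ring anywhere in it.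

The changes all lie on the short chain of atoms from C2 to N3. H2 leaves C2 and moves to the neighbouring carbon: H2-C2 breaks and H2-C7 forms. C2-C7 rises to a double bond. The oxygen-silicon link and all the methyl groups are the same on both sides of the drawing.

What is new in the product is that carbon-carbon double bond, with C2 now bearing the silyloxy oxygen and one hydrogen, and C7 bearing N3 and the former H2. As drawn, the oxygen and N3 lie on opposite sides of the double bond.

The geometries come from B3LYP-D3(BJ)/def2-SVP; the barriers, electronic energies in the gas phase, count from the reactant at its lowest located minimum. This step's barrier reads 26.0 kcal/mol at B3LYP-D3(BJ)/def2-SVP and 28.3 kcal/mol at B3LYP-D3(BJ)/def2-TZVP, a move by +2.3 kcal/mol. Among the 117 steps of its class computed alike the median move is +1.0 kcal/mol; between +0.3 kcal/mol and +1.8 kcal/mol lie eight of ten: this step lies over the upper end of that span. For a next step of this class computed alike: add the class's median to the barrier at B3LYP-D3(BJ)/def2-SVP and allow for 0.8 kcal/mol: in eight of ten or more of these steps the sum lay that near the barrier at B3LYP-D3(BJ)/def2-TZVP. For this step the sum is 27.0 kcal/mol and the barrier at B3LYP-D3(BJ)/def2-TZVP 28.3 kcal/mol: 1.3 kcal/mol apart, outside the allowance; taken as it is, the barrier at B3LYP-D3(BJ)/def2-SVP misses that at B3LYP-D3(BJ)/def2-TZVP by 2.3 kcal/mol; this step is itself among the 117 steps counted.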